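Faced with `N1(c2c([c:8](nc(NC)n2)[Cl:3])Cl)CCN(C)CC1.c1[n-:2]ncc1>>c1(N2CCN(C)CC2)c(Cl)[c:8](nc(NC)n1)-[n:2]1cccn1.[Cl-:3]`, the forecaster reasoned that the two ring nitrogens could take up negative charge from an attack at C8. The change drawn is an attack of an anionic nucleophile on an aromatic carbon that carries a halogen. Let us read the board slowly. On the ring of the substrate we see a methylamino group, a methylpiperazinyl group and two chlorine atoms, and the pyrazolide bears its formal negative charge on N2.

Next, the forecaster reasoned that the methylamino and piperazinyl groups would donate strongly into the ring. It thought that such a ring should be much less electrophilic at C8. It judged the pyrazolide a fairly weak nucleophile, though a bare anion should be reactive. The forecaster assumed that the anion would bind to the substrate ahead of the attack, and that this binding should raise the barrier. The forecaster inferred a figure for the barrier from the deactivated ring and the bound anion.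

The forecaster argued that chloride would be a good leaving group, and that the ring would be poorly suited to holding a stable adduct. It expected one transition state with considerable adduct character. There C8-Cl3 should be stretched beyond its length in the reactant, and C8-N2 should be longer than the final bond. It guessed a figure for each of those two lengths.

That is the forecast, and now we turn to the calculation. The source of both geometries and energies is OrbMol v2, which is a neural network potential. We work in one frame: the zero is the two partners' complex, in gas-phase electronic energy, unless said otherwise.

How high is the climb? The attack on C8 costs a barrier of 14.8 kcal/mol. The blind forecast of 14.0 kcal/mol for the barrier lay 0.8 kcal/mol too low. The step as a whole carries a -32.1 kcal/mol reaction energy, from one end of the path to the other, with the products together as one complex. The path started from one initial conformer.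

Now we leave the energies and look at the bonds. GFN2-xTB yielded both the charges and the Wiberg bond orders. The two changing bonds carry C8-N2 with a bond order of 0.40 at the saddle and C8-Cl3 with a bond order of 0.90.

How long is the new bond? We mark C8-N2 at 1.97 Å in the transition state on the board. The guess of 1.88 Å for C8-N2 proved 0.09 Å too short. For scale we add C8-N2 at 1.42 Å at the path's product end.

And the carbon-chlorine bond? We set C8-Cl3 at 1.74 Å at the start of the path beside a C8-Cl3 length of 1.78 Å at the saddle. The guess of 2.08 Å for C8-Cl3 was 0.30 Å too long. The potential approximates ωB97M-V in def2-TZVPD. To match DFT on similar steps, the energy of the saddle point was lowered by three tenths of a kcal/mol.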